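Which bonds have to be made and broken, and between which named atoms, in `C/[CH:6]=[CH:4]\N.N[CH2:3][NH2:8]>>[H]/[N:8]=[CH:3]/N.C[CH2:6][CH2:4]N`?

In this step two carbon-hydrogen bonds form, a carbon-hydrogen bond breaks, a hydrogen-nitrogen bond breaks, a carbon-nitrogen single bond becomes a double bond and a carbon-carbon double bond becomes a single bond; the steps of its class, steps that start from two molecules, taken from a public data set and computed anew, all share this pattern of bonds between the same elements. The sorting looks at the changing bonds and at which of them share an atom, at nothing beyond in the molecules; the members hold up to 10 non-hydrogen atoms.

What are the two molecules? `C/[CH:6]=[CH:4]\N` is an alkene with an amino group, a chain of three carbons with its double bond between C4 and C6. C4 bears the amino group and one hydrogen. C6 bears the methyl group and one hydrogen. `N[CH2:3][NH2:8]` is methanediamine, a single carbon, C3, with two amino groups and two hydrogens. One of these hydrogens is H3. N8 is the nitrogen of one amino group, and H8 is one of its two hydrogens.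

Where do the two hydrogens end up? C3-H3 breaks and H3-C6 forms, a new bond on C6. N8-H8 breaks and H8-C4 forms, a new bond on C4. Both hydrogens come from the diamine, and each ends on one carbon of the alkene.

What happens between the heavier atoms? C3-N8 rises to a double bond. C4-C6 drops to a single bond.

What is new in the products? `[H]/[N:8]=[CH:3]/N` is formamidine: C3 now bears one hydrogen and the second amino group, and N8 now bears one hydrogen. `C[CH2:6][CH2:4]N` is propylamine, in which C4 and C6 now each bear two hydrogens.

What do the reacting atoms form at the saddle point? C3, H3, C6, C4, H8 and N8 form a ring of six atoms.

In this class two molecules meet at the saddle point; its barriers here are measured from the separated molecules, at B3LYP-D3(BJ)/def2-SVP, on that level's own geometries and harmonic frequencies, each gas ideal at 1 atm, 298.15 K. A free energy of activation holds more than the electronic barrier: the changes in zero-point energy and thermal enthalpy, and the entropy change times minus the temperature. This step's barrier is 41.0 kcal/mol in electronic energy and 49.4 kcal/mol in free energy: a correction of +8.4 kcal/mol. Taken alone the entropy term amounts to +12.3 kcal/mol; joining two freely moving molecules into one unit at the saddle point trades translation and rotation for vibration. 51 of this class's steps give a median correction of +8.4 kcal/mol; their middle four fifths span +7.5 kcal/mol to +9.2 kcal/mol; the step told here lies inside that range. To estimate a further step of this class, add 8.4 kcal/mol to its electronic barrier and expect to be within 0.9 kcal/mol, as for at least four in five counted steps. Checked on this step itself: 49.4 kcal/mol from the rule, 49.4 kcal/mol from the calculation, a distance of 0.0 kcal/mol, inside the margin. On the same geometries the more reliable ωB97M-V/def2-TZVP gives this step an electronic barrier of 51.1 kcal/mol.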